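`[H]/N=[CH:4]/[C:5](=C)/[CH:8]=[N:2]/N`

The central atom of the reactant is C5, which carries a methylene end through a double bond and has two further neighbours. One is C4, the carbon of an imine whose nitrogen bears hydrogen. The other is C8, joined by a double bond to N2, and N2 in turn carries an amino group. The step is drawn as `[H]/N=[CH:4]/[C:5](=C)/[CH:8]=[N:2]/N>>[H]/N=[CH:4]/[N:2](N)[CH:8]=[C:5]=C`. C4-N2 forms and C5-C4 breaks, so C4 ends up on N2 and C5 is left in a chain of cumulated double bonds between C8 and the methylene end. C5-C8 rises to a double bond and C8-N2 drops to a single bond. C4, C5, C8 and N2 are the reacting atoms, and at the transition state they form a four-membered ring.

From these structures the forecaster pictured a thermal shift of one carbon across a three-atom unit. It reasoned that such a shift would be geometrically awkward. The forecaster expected C4 to loosen substantially from C5 before it could reach N2. The conjugation of the reactant would be lost along the way. The forecaster concluded that the barrier would be high. It expected the breaking of C5-C4 to lead and the forming of C4-N2 to lag. A late transition state should come from that sequence, and that state would already carry part of the new carbon-nitrogen bond. With breaking so distinctly ahead of forming, the path should run in two stages.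

As a convention for the path, barriers are counted from the minimum at the reactant end of the path; unless something else is named they are given in electronic energy, in the gas phase, at B3LYP-D3(BJ)/def2-SVP. For the bonds, bond orders are Wiberg bond orders in the IAO basis and charges are IAO charges. The two bonds to watch on the climb are C4-N2 and C5-C4. 24% into the stretch of the path in which the bonds change, the electronic energy at B3LYP-D3(BJ)/def2-SVP in the gas phase stands at 44.4 kcal/mol above the minimum at the reactant end of the path; C4-N2 is 2.02 Å long (bond order 0.18), C5-C4 is 1.55 Å long (0.95).

Where does the transition state lie? The transition state lies at 57% of the stretch of the path in which the bonds change. The blind forecast that the transition state would be late does not hold: judged by how far the bond changes have come, the transition state is central. The height of the crest in the calculation is a 68.8 kcal/mol barrier in electronic energy above the minimum at the reactant end of the path at B3LYP-D3(BJ)/def2-SVP in the gas phase. Beside it stands a 69.0 kcal/mol barrier in electronic energy above the minimum at the reactant end of the path at ωB97M-V/def2-TZVP//B3LYP-D3(BJ)/def2-SVP in the gas phase. Concerning the height, the blind forecast of 48.0 kcal/mol for the barrier in electronic energy above the minimum at the reactant end of the path at B3LYP-D3(BJ)/def2-SVP in the gas phase was 20.8 kcal/mol too low.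

Do the two bonds change together or one after the other? C4-N2 is half changed at 46% of the stretch of the path in which the bonds change, and C5-C4 is half changed at 60% of that stretch. At the transition state, C4-N2 is further along than C5-C4. As for the sequence, the blind forecast that C5-C4 would change before C4-N2 along the path has the numbers leaning against it: they put C4-N2 ahead, though not by enough on every measure for a firm call. The forecast that the path would run in two stages does not hold: the path has a single stage.

The next point to read concerns C4-N2 and C5-C4 once more. 75% into the stretch of the path in which the bonds change, the electronic energy at B3LYP-D3(BJ)/def2-SVP in the gas phase stands at 56.7 kcal/mol above the minimum at the reactant end of the path; C4-N2 is 1.45 Å long (bond order 0.97), C5-C4 is 2.13 Å long (0.20). At 75% of that stretch the path is not yet at its end: the energy there lies 39.4 kcal/mol above the minimum at the product end of the path. The calculation gives a reaction energy of 17.3 kcal/mol in electronic energy between the minima at the two ends of the path at B3LYP-D3(BJ)/def2-SVP in the gas phase.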